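In `CCO[C:7]1=[C:8](C)[N:5](C)[C:2](=[O:9])[C:3]1=[O:10]>>CCO[C:7](/[C:8](C)=[N:5]/C)=[C:3]=[O:10].[C-:2]#[O+:9]`, the bonds that have to be broken are N5-C2 and C2-C3, and no bond has to be made between atoms that start apart. As drawn, from left to right, this step is a loss of carbon monoxide from a pyrrole-2,3-dione to an imidoylketene.

The reactant `CCO[C:7]1=[C:8](C)[N:5](C)[C:2](=[O:9])[C:3]1=[O:10]` is a single five-membered ring of one nitrogen and four carbons. C2 and C3 are neighbouring carbonyl carbons, C2 bearing O9 and C3 bearing O10. N5 carries a methyl group, C8 carries a methyl group, and C7 carries an ethoxy group. Both bonds that break end at C2, and this carbon departs with O9 as the second product, `[C-:2]#[O+:9]`, carbon monoxide, drawn with a formal negative charge on C2 and a formal positive charge on O9. C2-O9 rises to a triple bond. The first product, `CCO[C:7](=[C:3]=[O:10])/[C:8](C)=[N:5]/C`, is an open chain, with N5 at one end and O10 at the other. N5-C8 rises to a double bond, which gives an imine unit. C7-C8 drops to a single bond. C3-C7 rises to a double bond, and C3 is the central carbon of the ketene group in this product.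

The class is one in which one molecule becomes two; energies, geometries and harmonic frequencies alike come from B3LYP-D3(BJ)/def2-SVP, gas phase; a reaction energy here is the product side's energy less the reactant side's, taken between the separate, relaxed molecules of the two sides. A correction of -5.0 kcal/mol leads from this step's reaction energy of 50.2 kcal/mol in electronic energy to 45.2 kcal/mol with zero-point energy. The correction is a change in zero-point energy, the energy that every vibration keeps even at absolute zero: where one molecule splits, some of its vibrations turn into translation and rotation of the two parts, which takes from the product side's zero-point energy. Leaving the class aside and counting all 8,144 computed steps in which one molecule becomes two, none larger than 24 non-hydrogen atoms, the median of the corrections is -3.8 kcal/mol and four in five fall between -5.0 kcal/mol and -2.4 kcal/mol; for a step whose class is not counted, that gives: electronic reaction energy less 3.8 kcal/mol, margin 1.4 kcal/mol. For the 226 steps counted in this class alone the correction has a median of -4.8 kcal/mol and spans -5.1 kcal/mol to -4.6 kcal/mol in four cases of five; this step lies inside that range. With the class known, take 4.8 kcal/mol off a further step's electronic reaction energy to get the one with zero-point energy, with a margin of 0.3 kcal/mol, that range's farthest reach from its median; a margin here is on the correction alone, not on the reaction energy's own accuracy. For this step the count of molecules alone leads to 46.4 kcal/mol, the calculation to 45.2 kcal/mol: a gap of 1.2 kcal/mol, inside the count's margin of 1.4 kcal/mol. With the class's median instead, 50.2 kcal/mol less 4.8 kcal/mol makes 45.4 kcal/mol, 0.2 kcal/mol away from the computed 45.2 kcal/mol, inside the class's margin of 0.3 kcal/mol; here the class's rule comes nearer. This step's electronic reaction energy is better taken from ωB97M-V/def2-TZVP, which on the same geometries gives +38.7 kcal/mol.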